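The job is to pick out the bonds to be made and broken between the labelled atoms of `c1ccc([N-:8][N+:3]#[CH:9])cc1.COC[C:5]#[N:1]>>COC[c:5]1[n:8](-c2ccccc2)[n:3][cH:9][n:1]1`. The step drawn here, read from left to right, is a 1,3-dipolar cycloaddition of a nitrile imine to a cyano group. Two bonds have to be made, C9-N1 and N8-C5, and no pair of atoms comes apart. The left side has two molecules. One is `[CH:9]#[N+:3][N-:8]c1ccccc1`, a chain of three atoms: N8 bears the phenyl group and the formal negative charge, N3 bears the formal positive charge, and C9 bears a single hydrogen at the end of its triple bond to N3. The other is methoxyacetonitrile, `COC[C:5]#[N:1]`, in which the cyano carbon C5 bears the methoxymethyl group and N1 is the open end of the triple bond to C5. The new bond C9-N1 joins the hydrogen-bearing end of the chain to the cyano nitrogen, and the new bond N8-C5 joins the phenyl-bearing nitrogen to the cyano carbon. The right side has one neutral molecule, `COC[c:5]1[n:1][cH:9][n:3][n:8]1-c1ccccc1`, a triazole whose five-membered ring is closed by these two bonds. C9-N3 and N1-C5, triple on the left side, are ring bonds on the right side. The formal charges on N8 and N3 are gone.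

In this class two molecules become one; both reaction energies are differences between the separate, relaxed molecules of the two sides, product side less reactant side; the level is B3LYP-D3(BJ)/def2-SVP in the gas phase, for geometries and harmonic frequencies too. This step's reaction energy: -83.0 kcal/mol in electronic energy, -76.8 kcal/mol with zero-point energy; the correction is +6.2 kcal/mol. Zero-point energy is what vibrations hold even at absolute zero; one molecule made from two has more vibrations than the two had together. Class aside, over 22,029 computed steps in which two molecules become one, none larger than 28 non-hydrogen atoms, the corrections centre on a median of +4.5 kcal/mol, with four in five between +3.4 kcal/mol and +5.6 kcal/mol; for a similar step of a class not counted here: add 4.5 kcal/mol to its electronic reaction energy; margin 1.1 kcal/mol. That margin comes from the classes counted, most of them cycloadditions, and holds less often outside them. In this one class 63 steps are counted: median correction +5.4 kcal/mol, four fifths of them between +5.0 kcal/mol and +6.5 kcal/mol; the step told here stands inside that range. To estimate the reaction energy with zero-point energy of a further step of this class, add 5.4 kcal/mol to its electronic reaction energy and allow 1.1 kcal/mol (how far that range reaches from its median); what the margin covers is the correction's spread, not the error of a reaction energy. Worked on this step, the rule by the count of molecules gives -78.5 kcal/mol; computed: -76.8 kcal/mol; 1.7 kcal/mol apart, outside the count's margin of 1.1 kcal/mol. By the class's median, -83.0 kcal/mol plus 5.4 kcal/mol, the estimate for this step is -77.6 kcal/mol: a gap of 0.8 kcal/mol to the computed -76.8 kcal/mol, inside the class's margin of 1.1 kcal/mol; of the two the class's rule lands nearer.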